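At the reactant end of the path two molecules lie side by side, with every bond as drawn. One is `C/[N+:6]([CH2-:7])=[CH:5]/C#N`. Its nitrogen N6 carries the formal positive charge, a methyl group, the methylene carbon C7 with the formal negative charge, and the carbon C5, to which it is drawn with a double bond. C5 bears the cyano group. The other molecule is `CC(=O)O[CH:4]=[CH2:2]`, in which the double bond C2-C4 has the acetoxy group on C4 and an unsubstituted methylene end at C2.

The product is `CC(=O)O[C@H:4]1[CH2:7][N:6](C)[C@H:5](C#N)[CH2:2]1`. In it C5 is joined to C2 and C7 to C4, so a five-membered ring of four carbons and one nitrogen has closed. The bond C5-C2 forms, and the bond C7-C4 forms. The bond C2-C4 drops to a single bond, and so does the bond C5-N6. The cyano group on C5 and the acetoxy group on C4 end up on ring carbons that have C2 between them. The shape of the transition state is endo.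

Several things are open. How long are the two new bonds at the points along the way? Where on the path does the top of the energy lie, and how high is it? Where does each new bond reach the middle of its change? Does the path pause anywhere between the two ends?

Two conventions are needed for what comes. On the energies, barriers are counted from the complex of the two partners; unless something else is named they are given in electronic energy, in the gas phase, at B3LYP-D3(BJ)/def2-SVP. On the bonds, the bond orders are of Wiberg's kind, in the IAO basis.

What do the two carbon-carbon distances look like near the start of the stretch? In the calculation, 3% into the stretch of the path in which the bonds change, the electronic energy at B3LYP-D3(BJ)/def2-SVP in the gas phase stands at 2.3 kcal/mol above the complex of the two partners; C5-C2 is 2.83 Å long (bond order 0.06), C7-C4 is 2.70 Å long (0.07).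

The next thing to look for is the top of the energy profile. Where does it lie? The computed path says that the transition state comes at 37% of the stretch of the path in which the bonds change. What does the molecule look like there? At the summit, 37% into the stretch of the path in which the bonds change, the electronic energy at B3LYP-D3(BJ)/def2-SVP in the gas phase stands at 7.1 kcal/mol above the complex of the two partners; C5-C2 is 2.48 Å long (bond order 0.26), C7-C4 is 2.26 Å long (0.33). As a verdict on its position, judged by how far the bond changes have come, the transition state is early.

How high is the top? The path's own value is a 7.1 kcal/mol barrier in electronic energy above the complex of the two partners at B3LYP-D3(BJ)/def2-SVP in the gas phase. A single-point energy on the same geometries yields an 8.7 kcal/mol barrier in electronic energy above the complex of the two partners at ωB97M-V/def2-TZVP//B3LYP-D3(BJ)/def2-SVP in the gas phase.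

Beyond the top the question is where each of the two new bonds passes the middle of its change. For the bond at the cyano-bearing carbon, C5-C2 reaches half of its change at 55% of the stretch of the path in which the bonds change. For the bond at the acetoxy-bearing carbon, C7-C4 reaches half of its change at 48% of that stretch.

Is there a resting place on the way, or does the ring close in one go? On this, the path has a single stage.

What remains is the product end, where the thing to look at is the pair of ring bonds that did not exist at the start, and the energy that goes with them. In the optimised path, 96% into the stretch of the path in which the bonds change, the electronic energy at B3LYP-D3(BJ)/def2-SVP in the gas phase stands at 37.0 kcal/mol below the complex of the two partners; C5-C2 is 1.77 Å long (bond order 0.88), C7-C4 is 1.58 Å long (0.95).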